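`C[SiH:9](C)[O:8]/[C:3](C(F)(F)F)=[CH:5]\[C:1](c1ccccn1)=[O:7]>>C[SiH:9](C)[O:7]/[C:1](c1ccccn1)=[CH:5]\[C:3](C(F)(F)F)=[O:8]`

`C[SiH:9](C)[O:8]/[C:3](C(F)(F)F)=[CH:5]\[C:1](C(F)F)=[O:7]>>C[SiH:9](C)[O:7]/[C:1](C(F)F)=[CH:5]\[C:3](C(F)(F)F)=[O:8]`

The two reactions drawn here belong to one class: read from left to right, each is a 1,5-shift of a silyl group between the two oxygens of a silyl enol ether of a 1,3-dicarbonyl compound.

The single change between the two structures is the group on C1: the 2-pyridyl member has a 2-pyridyl ring there, joined through the ring carbon beside the nitrogen, and the difluoromethyl member has a difluoromethyl group. The rest of the drawing is shared. In each reactant, Si9 carries two methyl groups and a hydrogen and is bonded to O8. O8 sits on C3, which also bears a trifluoromethyl group and is double-bonded to C5, a carbon with one hydrogen. C5 is joined to C1, the carbonyl carbon, and O7 is the carbonyl oxygen. In both reactions O7-Si9 forms and O8-Si9 breaks, which moves the silicon from one end of the chain O8, C3, C5, C1, O7 to the other. Along that chain, C1-C5 rises to a double bond, C5-C3 drops to a single bond, C3-O8 rises to a double bond and O7-C1 drops to a single bond. The changed group stands on C1, whose neighbours stay O7, C5 and that group from start to finish. C1 is bonded to O7, the atom that takes up the silicon. In each product, O7 holds the silyl group on the enol carbon C1, and C3 with O8 forms a trifluoromethyl ketone.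

The numbers compared are electronic energies at B3LYP-D3(BJ)/def2-SVP; the energies in both media rest on the geometries optimised in the gas phase; the zero of both barriers is the reactant at its lowest located minimum; which barrier is the lower is said only for gaps over 1.0 kcal/mol.

In the gas phase one finds a barrier of 9.3 kcal/mol for the 2-pyridyl member and of 11.0 kcal/mol for the difluoromethyl member; the gap is 1.7 kcal/mol, and the lower barrier is the 2-pyridyl member's.

In a conductor-like polarizable continuum model of toluene the barrier is 9.2 kcal/mol for the 2-pyridyl member and 10.9 kcal/mol for the difluoromethyl member: the 2-pyridyl member has the lower barrier, by 1.7 kcal/mol.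

Set against the gas phase, the conductor-like model of toluene moves the 2-pyridyl member's barrier by -0.1 kcal/mol and the difluoromethyl member's by -0.1 kcal/mol: taken as the difluoromethyl member's barrier less the 2-pyridyl member's, the gap is +1.7 kcal/mol before the change and after, the same to the tenth.

Over 42 counted pairs, made of 51 reactions of this class, by size, the median move is 0.5 kcal/mol for a barrier and 0.1 kcal/mol for a gap, and eight gaps of ten move by 0.4 kcal/mol or less; the order that is called in the gas phase, in 16 pairs, stands in the conductor-like model of toluene in 14, is turned round in none and is too close to call in 2; this pair is among those counted.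

With a further pair of the class in view, the gap in the conductor-like model of toluene is usually found within 0.4 kcal/mol of the gap in the gas phase; a single barrier is another matter: its median move, 0.5 kcal/mol, is at least twice the gap's, 0.1 kcal/mol; these numbers leave aside how near the continuum model comes to the truth.

The gap of this pair moves by 0.0 kcal/mol, which lies within the 0.4 kcal/mol that covers eight cases of ten; the 2-pyridyl member has the lower barrier in the gas phase and in the conductor-like model of toluene alike: the order holds.

How often such an estimate holds was counted on some computed cases of the class; for further cases it may hold less often.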